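`c1cc([C:5]([O:4][CH2:1][CH:3]=[CH2:9])=[S:8])ccn1`

The thiocarbonyl carbon C5 carries a double bond to sulfur S8, a single bond to oxygen O4, and a pyridine ring joined through the ring carbon across from the nitrogen. O4 carries an allyl group: the methylene carbon C1 is bonded to O4, the middle carbon C3 bears one hydrogen, and the terminal methylene carbon C9 is double-bonded to C3. The step as drawn is `c1cc([C:5]([O:4][CH2:1][CH:3]=[CH2:9])=[S:8])ccn1>>c1cc([C:5](=[O:4])[S:8][CH2:9][CH:3]=[CH2:1])ccn1`. The step drawn here, read from left to right, is a concerted [3,3] rearrangement of an O-allylic thiono compound to the S-allylic thiolo compound. The two atoms that meet are the thiocarbonyl sulfur and the terminal allyl carbon: S8-C9 forms, and O4-C1 breaks. C5-O4 rises to a double bond, and S8-C5 drops to a single bond. In the allyl chain, C1-C3 rises to a double bond, and C3-C9 drops to a single bond. At the saddle point, the six reacting atoms O4, C1, C3, C9, S8 and C5 form a ring with a chair shape. New in the product are a carbonyl group at C5 and an allyl group on S8, attached through C9 and ending in the methylene carbon C1. Gas phase, electronic energies, barriers from the reactant at its lowest located minimum; the geometries come from B3LYP-D3(BJ)/def2-SVP. From B3LYP/def2-SVP to B3LYP-D3(BJ)/def2-SVP this step's barrier goes from 30.9 kcal/mol to 28.0 kcal/mol: by -2.9 kcal/mol. Eight of ten of the 201 steps of its class computed alike show a move between -3.5 kcal/mol and -1.0 kcal/mol, with a median of -2.2 kcal/mol: this step lies inside that span. Take the barrier at B3LYP/def2-SVP of a next step computed alike and add the median of its class; the barrier at B3LYP-D3(BJ)/def2-SVP should lie within 1.3 kcal/mol of that: of the steps counted, eight of ten or more bear that out. On this step itself the barrier at B3LYP/def2-SVP lies 2.9 kcal/mol from the one at B3LYP-D3(BJ)/def2-SVP; the median added brings it to 28.7 kcal/mol, 0.7 kcal/mol away: within the allowance. The 201 steps counted include this step.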